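`COC[N:8]=[N+:2]=[N-:3].C[C:7](CO)=[CH2:9]`

Both reactions use the same alkene, `C[C:7](CO)=[CH2:9]`, in which C7 carries a methyl and a hydroxymethyl group and C9 is a methylene end. Both also use the same chain of three nitrogens, N8, N2 and N3. The methoxymethyl member is drawn as `COC[N:8]=[N+:2]=[N-:3].C[C:7](CO)=[CH2:9]>>COC[N:8]1[N:2]=[N:3][CH2:9][C@:7]1(C)CO`. In each member N8-C7 and N3-C9 form, C7-C9 drops to a single bond, N8-N2 drops to a single bond, and a ring of five atoms closes.

What is changed? The group on N8: `C=C[N:8]=[N+:2]=[N-:3]` has a vinyl group there, `COC[N:8]=[N+:2]=[N-:3]` a methoxymethyl group. The change therefore sits directly on an atom that gains a bond, and N3, the other end of the chain, lies beyond N2. Does a change at this position reach the barrier? Does it reach both new bonds alike?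

Take the barrier. Unless something else is named, an energy here is an electronic energy at ωB97M-V/def2-TZVP on geometries from B3LYP-D3(BJ)/def2-SVP in the gas phase and a barrier is counted from the separated molecules. In the calculation, from the vinyl member to the methoxymethyl member the barrier in electronic energy above the separated molecules at ωB97M-V/def2-TZVP//B3LYP-D3(BJ)/def2-SVP in the gas phase goes down by 1.3 kcal/mol, from 21.4 kcal/mol to 20.1 kcal/mol.

Where on the path do the two transition states stand? The transition state is early in both members.

How far have the new bonds come there? The group stands on N8, the atom that takes up the bond to C7. The bond to ask about next is N8-C7, and then N3-C9 at the other end of the chain. The bond orders are of Wiberg's kind, in the IAO basis and the charges are IAO charges, at B3LYP-D3(BJ)/def2-SVP. Side by side, the two members are about the same in the share of its change in bond order that N8-C7 has made, the share of its change in bond order that N3-C9 has made, the charge on N3, the charge on C7 and the charge on C9, all at the transition state.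

What charge does the atom bearing the group carry? The charge on N8 at the transition state of the vinyl member, -0.19 e, is more positive than that at the transition state of the methoxymethyl member, -0.25 e.

Where does the step end, once the ring has closed? The reaction energy in electronic energy between the separate, relaxed molecules of the two sides at ωB97M-V/def2-TZVP//B3LYP-D3(BJ)/def2-SVP in the gas phase for the methoxymethyl member, -35.8 kcal/mol, is lower than that for the vinyl member, -33.7 kcal/mol.

How do the two barriers look at the level of the geometries? The barrier in electronic energy above the separated molecules at B3LYP-D3(BJ)/def2-SVP in the gas phase for the vinyl member, 14.8 kcal/mol, and that for the methoxymethyl member, 13.8 kcal/mol, are about the same.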